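At the reactant end of the path no bond has started to change yet, and all the carbons of interest lie in one open chain. The step as drawn is `CC/[CH:6]=[CH:5]/C(=[OH+])[C:7](F)=[CH2:4]>>CC[C@H:6]1[CH2:4][C+:7](F)C(O)=[CH:5]1`. The step drawn here, read from left to right, is a Nazarov cyclisation.

Take the reactant along its backbone. Five carbons make up the chain: C6, C5, an unlabelled central carbon, C7 and C4. The central carbon is the carbonyl carbon of a protonated ketone. The formal positive charge of the reactant stands on its oxygen, which carries one hydrogen. On one side of the central carbon lies the double bond between C5 and C6. C5 is joined directly to the central carbon and bears one hydrogen, while C6 bears one hydrogen and an ethyl group. On the other side lies the double bond between C7 and C4. C7 is joined directly to the central carbon and bears a fluorine atom, while C4 is a methylene end with two hydrogens.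

Now compare the two drawings. One new bond appears: C4-C6 forms. It joins the two outer carbons of the chain, so the chain closes to a ring of five carbon atoms. C4-C7 drops to a single bond, and C5-C6 drops to a single bond. The two ends of the new bond carry different things: C6 has the ethyl group and C4 has hydrogens alone. The fluorine stands on C7, right next to C4, and the oxygen stands on the central carbon, right next to both C5 and C7.

The product is drawn with a new arrangement of charge and double bond. The central carbon now holds a neutral hydroxyl group and is joined by a double bond to C5. The formal positive charge stands on C7, which keeps its fluorine and is bonded to the central carbon and to C4. C4 has become a ring methylene between C6 and C7. C6 is now a ring carbon with its ethyl group and one hydrogen, and it is drawn as a stereocentre.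

How far a bond has come means the share that it has made of its change in Wiberg bond order between the path's two ends; energies are electronic, at B3LYP-D3(BJ)/def2-SVP, in the gas phase, counted from the minimum at the reactant end of the path. 18.5 kcal/mol up to the saddle point, -3.6 kcal/mol from end to end of the path. The saddle point has C4-C6 at 2.15 Å (bond order 0.41). The forming bond has come 40% of its way at the saddle point; the 48 steps of its class computed alike show a median of 43%, eight of ten between 32% and 51%: this step lies inside that span. Of these steps the half with a reaction energy of -4.2 kcal/mol or under has its saddle points at a median of 36%, the other half at 48%: in this class the bonds have come less far at the saddle points of the steps with the lower reaction energies; this step is of the half with the higher reaction energies. Its class beside two others computed alike, in the order of their median reaction energies; each gives that median and the median of how far the bonds have come at the saddle points: 662 steps of the kind a 1,3-dipolar cycloaddition of a nitrile sulfide to an alkene: -34.8 kcal/mol, 27%; 35 steps of the kind a selenoxide syn elimination: -6.7 kcal/mol, 46%; this step's own class, 48 steps: -4.2 kcal/mol, 43%. A next step of this step's class has 11 points to allow for around the class's median: eight of ten or more of its steps keep within that; less far the lower that next step's reaction energy. At the more reliable ωB97M-V/def2-TZVP the median reaction energy for the 1,3-dipolar cycloaddition of a nitrile sulfide to an alkene would be about -45 kcal/mol in place of -34.8 kcal/mol.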